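Take this reaction and ask which bonds have to be made and which have to go: `C/[N+:8]([O-:1])=[CH:2]/c1ccc(Cl)cc1.FC[C:6]#[CH:7]>>C[N:8]1[O:1][CH:7]=[C:6](CF)[C@@H:2]1c1ccc(Cl)cc1`. Two bonds form, C2-C6 and O1-C7. Is any bond lost outright? Read the two sides and you find none: C2-N8 drops to a single bond, and C6-C7, a triple bond on the left, stands as a double bond on the right.

Where do the new bonds land? C2 carries the chlorophenyl group, C6 carries the fluoromethyl group, and C7 is the end carbon with its hydrogen. In the product, N8, O1, C7, C6 and C2 make a five-membered ring, and the methyl group stays on N8. As drawn, from left to right, this step is a 1,3-dipolar cycloaddition of a nitrone to an alkyne.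

At the saddle point the reacting atoms form a ring of five atoms. That saddle point and the minima on both sides were optimised at B3LYP-D3(BJ)/def2-SVP, and every other level you meet today is a single point on those geometries. So what are the open questions? How high is the barrier at the level of the geometries, and what do the other levels give for this same saddle point?

Let us fix the convention: energies are given in electronic energy at B3LYP-D3(BJ)/def2-SVP in the gas phase and a barrier is counted from the separated molecules, unless something else is named. The level of the geometries gives a barrier of 6.7 kcal/mol at B3LYP-D3(BJ)/def2-SVP in the gas phase, in electronic energy, above the separated molecules. Now take the next level, and you read a barrier of 15.4 kcal/mol at B3LYP/def2-SVP//B3LYP-D3(BJ)/def2-SVP in the gas phase, in electronic energy, above the separated molecules. Change the basis set, and the calculation has a barrier of 12.9 kcal/mol at B3LYP-D3(BJ)/def2-TZVP//B3LYP-D3(BJ)/def2-SVP in the gas phase, in electronic energy, above the separated molecules. Two levels remain, each with its own functional and basis set. One of them gives a barrier of 10.9 kcal/mol at M06-2X/6-311+G(d,p)//B3LYP-D3(BJ)/def2-SVP in the gas phase, in electronic energy, above the separated molecules. The other gives a barrier of 13.0 kcal/mol at ωB97X-D/6-311+G(d,p)//B3LYP-D3(BJ)/def2-SVP in the gas phase, in electronic energy, above the separated molecules.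

What about the far end of the path? Keep the same order of levels. The level of the geometries gives a -48.3 kcal/mol reaction energy at B3LYP-D3(BJ)/def2-SVP in the gas phase, in electronic energy, between the separate, relaxed molecules of the two sides. Next you read a -40.8 kcal/mol reaction energy at B3LYP/def2-SVP//B3LYP-D3(BJ)/def2-SVP in the gas phase, in electronic energy, between the separate, relaxed molecules of the two sides. Then comes a -40.1 kcal/mol reaction energy at B3LYP-D3(BJ)/def2-TZVP//B3LYP-D3(BJ)/def2-SVP in the gas phase, in electronic energy, between the separate, relaxed molecules of the two sides. The calculation continues with a -48.0 kcal/mol reaction energy at M06-2X/6-311+G(d,p)//B3LYP-D3(BJ)/def2-SVP in the gas phase, in electronic energy, between the separate, relaxed molecules of the two sides. The series closes with a -48.1 kcal/mol reaction energy at ωB97X-D/6-311+G(d,p)//B3LYP-D3(BJ)/def2-SVP in the gas phase, in electronic energy, between the separate, relaxed molecules of the two sides.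

Now back to the barrier: how far does each level stand from the level of the geometries? Begin with the dispersion term: at B3LYP-D3(BJ)/def2-SVP, in electronic energy, the D3(BJ) dispersion term lowers the barrier, counted from the separated molecules, by 8.7 kcal/mol. For the basis set, in electronic energy in the gas phase, the change from B3LYP-D3(BJ)/def2-SVP to B3LYP-D3(BJ)/def2-TZVP//B3LYP-D3(BJ)/def2-SVP raises the barrier, counted from the separated molecules, by 6.2 kcal/mol. Then take the next level: in electronic energy in the gas phase, the change from B3LYP-D3(BJ)/def2-SVP to M06-2X/6-311+G(d,p)//B3LYP-D3(BJ)/def2-SVP raises the barrier, counted from the separated molecules, by 4.2 kcal/mol. Finally, in electronic energy in the gas phase, the change from B3LYP-D3(BJ)/def2-SVP to ωB97X-D/6-311+G(d,p)//B3LYP-D3(BJ)/def2-SVP raises the barrier, counted from the separated molecules, by 6.3 kcal/mol.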